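What changes in this step, atom by atom?

Start with the groups on the reacting atoms, as drawn in `CC(=O)N(C)[C:4](=[CH2:2])[CH-:9][N+:8](C)=[CH2:6]>>CC(=O)N(C)[C:4]1=[CH:9][N:8](C)[CH2:6][CH2:2]1`. C2 and C6 are methylene ends, each held by a double bond: C2 to C4, and C6 to N8. C4 carries an amide nitrogen that bears a methyl group and an acetyl group. N8 carries a methyl group and a formal positive charge. C9, the carbon between C4 and N8, carries one hydrogen and a formal negative charge.

As drawn, from left to right, this step is a 1,5-electrocyclisation of a C-vinyl azomethine ylide.

On the left stands `[CH2:2]=[C:4]([CH-:9][N+:8](=[CH2:6])C)N(C)C(C)=O`, an open-chain molecule, neutral overall with its two opposite formal charges. On the right stands `CC(=O)N(C)[C:4]1=[CH:9][N:8](C)[CH2:6][CH2:2]1`, a neutral molecule with a five-membered ring of one nitrogen and four carbons, and with the amide group on a ring carbon. The new bond on the product side is C6-C2, between the two methylene ends. No bond is gone as drawn. C9-C4 rises to a double bond. N8-C6 drops to a single bond, and C4-C2 drops to a single bond. N8 ends up bonded to C9, C6 and its methyl group, with no formal charge on it or on C9.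

One set of geometries, optimised at B3LYP-D3(BJ)/def2-SVP, serves both levels; reaction energies are differences between the reactant and the product, each at its lowest located minimum; the energies are electronic, in the gas phase. This step's reaction energy reads -40.1 kcal/mol at M06-2X/def2-TZVP and -43.4 kcal/mol at ωB97M-V/def2-TZVP: the reaction energy shifts by -3.3 kcal/mol. Among the 124 steps counted for this class, the shift has a median of -3.5 kcal/mol, eight of ten from -4.4 kcal/mol to -2.1 kcal/mol; this step is among those counted and lies inside that span. Given a further step of the class, take 3.5 kcal/mol off the value at M06-2X/def2-TZVP, and the result estimates its reaction energy at ωB97M-V/def2-TZVP, with a margin of 1.4 kcal/mol (how far the span above reaches from its median); the margin is on the shift between the two levels alone, not on how accurate either level is. Applied to this step, the rule turns -40.1 kcal/mol into -43.6 kcal/mol (less 3.5 kcal/mol); the calculation at ωB97M-V/def2-TZVP has -43.4 kcal/mol, 0.2 kcal/mol away, inside the margin.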